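`c1ccc([CH:2]=[N+:7]=[N-:1])cc1.C[C:8]#[C:9]CO`

I begin with the ring of five reacting atoms at the saddle point, C2, N7, N1, C8 and C9, and I write out the drawing they come from: `c1ccc([CH:2]=[N+:7]=[N-:1])cc1.C[C:8]#[C:9]CO>>C[C:8]1=[C:9](CO)[C@H:2](c2ccccc2)[N:7]=[N:1]1`. As drawn, from left to right, this step is a 1,3-dipolar cycloaddition of a diazo compound to an alkyne.

I read the structures now. On the left, C2 carries a hydrogen and the phenyl group, and it is joined to N7. N7 bears the formal plus charge, and the end atom N1 bears the formal minus charge. In the other molecule, C8 carries the methyl group, C9 carries the hydroxymethyl group, and C8-C9 is drawn as a triple bond. Two bonds form: C2-C9 forms, and N1-C8 forms. C2-N7 drops to a single bond. C8-C9 is drawn as a double bond in the product. The formal charges are gone on the right.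

I fix the geometries next. The saddle point and the minima on both sides were optimised at B3LYP-D3(BJ)/def2-SVP. Every other level is a single point on those geometries.

Three questions stand open. How high is the saddle point above the two separate molecules? What does each of the other levels give for that barrier? What does each level give for the reaction energy?

I settle my terms: unless something else is named, an energy here is an electronic energy at B3LYP-D3(BJ)/def2-SVP in the gas phase and a barrier is counted from the separated molecules. The calculation gives a barrier of 10.4 kcal/mol at B3LYP-D3(BJ)/def2-SVP in the gas phase, in electronic energy, above the separated molecules. I keep the geometries and take a barrier of 14.3 kcal/mol at B3LYP-D3(BJ)/def2-TZVP//B3LYP-D3(BJ)/def2-SVP in the gas phase, in electronic energy, above the separated molecules. Next I write down a barrier of 13.5 kcal/mol at PBE0-D3(BJ)/def2-TZVP//B3LYP-D3(BJ)/def2-SVP in the gas phase, in electronic energy, above the separated molecules. Then comes a barrier of 13.8 kcal/mol at ωB97X-D/def2-SVP//B3LYP-D3(BJ)/def2-SVP in the gas phase, in electronic energy, above the separated molecules. My closing single point brings a barrier of 17.9 kcal/mol at ωB97X-D/def2-TZVP//B3LYP-D3(BJ)/def2-SVP in the gas phase, in electronic energy, above the separated molecules.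

Now the reaction energies, in the same order. I start from a -51.0 kcal/mol reaction energy at B3LYP-D3(BJ)/def2-SVP in the gas phase, in electronic energy, between the separate, relaxed molecules of the two sides. Beside it I note a -44.9 kcal/mol reaction energy at B3LYP-D3(BJ)/def2-TZVP//B3LYP-D3(BJ)/def2-SVP in the gas phase, in electronic energy, between the separate, relaxed molecules of the two sides. The next single point yields a -54.8 kcal/mol reaction energy at PBE0-D3(BJ)/def2-TZVP//B3LYP-D3(BJ)/def2-SVP in the gas phase, in electronic energy, between the separate, relaxed molecules of the two sides. Then I have a -57.7 kcal/mol reaction energy at ωB97X-D/def2-SVP//B3LYP-D3(BJ)/def2-SVP in the gas phase, in electronic energy, between the separate, relaxed molecules of the two sides. I finish this list with a -51.9 kcal/mol reaction energy at ωB97X-D/def2-TZVP//B3LYP-D3(BJ)/def2-SVP in the gas phase, in electronic energy, between the separate, relaxed molecules of the two sides.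

One task remains. How far does each barrier lie from the one at the geometry's own level? I keep the order and go through them one at a time.

Set against B3LYP-D3(BJ)/def2-SVP, B3LYP-D3(BJ)/def2-TZVP//B3LYP-D3(BJ)/def2-SVP raises the barrier, counted from the separated molecules, by 3.9 kcal/mol; both barriers are in electronic energy in the gas phase. I move on to the next level. Set against B3LYP-D3(BJ)/def2-SVP, PBE0-D3(BJ)/def2-TZVP//B3LYP-D3(BJ)/def2-SVP raises the barrier, counted from the separated molecules, by 3.1 kcal/mol; both barriers are in electronic energy in the gas phase. I write that down and continue. Set against B3LYP-D3(BJ)/def2-SVP, ωB97X-D/def2-SVP//B3LYP-D3(BJ)/def2-SVP raises the barrier, counted from the separated molecules, by 3.4 kcal/mol; both barriers are in electronic energy in the gas phase. One level is left. Set against B3LYP-D3(BJ)/def2-SVP, ωB97X-D/def2-TZVP//B3LYP-D3(BJ)/def2-SVP raises the barrier, counted from the separated molecules, by 7.5 kcal/mol; both barriers are in electronic energy in the gas phase.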